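How high is the barrier of `Br[c:4]1[cH:9][cH:2]o[cH:7]1.N#C/[CH:3]=[CH:1]/C(F)(F)F>>N#C[C@@H:3]1[C@@H:7]2O[C@@H:2]([CH:9]=[C:4]2Br)[C@H:1]1C(F)(F)F`, and how far does that number depend on the level of theory?

Let us begin with the bonds. Two have to be made, C2-C1 and C7-C3, and each of them joins one molecule to the other. In the furan ring, C2 and C7 are the two carbons bonded to the oxygen, and C7 is the neighbour of C4, which carries the bromine. In the other partner, C1 carries the trifluoromethyl group and C3 the cyano group. C1-C3 drops to a single bond. C2-C9 and C4-C7 each drop to a single bond as well, and C9-C4 rises to a double bond. The product has a new six-membered carbon ring, and the oxygen bridges C2 and C7.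

As drawn, from left to right, this step is a Diels-Alder reaction. At the saddle point the reacting atoms form a ring of six atoms, and its shape is exo, with the cyano group as the reference. The saddle point and the minima on both sides were optimised at B3LYP-D3(BJ)/def2-SVP, and each other level is a single point on those geometries. The level is B3LYP-D3(BJ)/def2-SVP in the gas phase and the energies are given in electronic energy, unless something else is named; a barrier is counted from the separated molecules.

A barrier in a paper is always a barrier at some level. What does each other level do to this one, and in which direction?

Start with the dispersion term: at B3LYP-D3(BJ)/def2-SVP, in electronic energy, the D3(BJ) dispersion term lowers the barrier, counted from the separated molecules, by 9.6 kcal/mol. Next, only the basis set is exchanged: set against B3LYP-D3(BJ)/def2-SVP, B3LYP-D3(BJ)/6-31G(d)//B3LYP-D3(BJ)/def2-SVP moves the barrier, counted from the separated molecules, by 0.7 kcal/mol, which counts as about the same, both in electronic energy in the gas phase. The remaining two levels differ from the geometry's own in both functional and basis set. For the first of them, set against B3LYP-D3(BJ)/def2-SVP, M06-2X/def2-TZVP//B3LYP-D3(BJ)/def2-SVP raises the barrier, counted from the separated molecules, by 3.5 kcal/mol, both in electronic energy in the gas phase. For the second, set against B3LYP-D3(BJ)/def2-SVP, PBE0-D3(BJ)/def2-TZVP//B3LYP-D3(BJ)/def2-SVP moves the barrier, counted from the separated molecules, by 0.1 kcal/mol, which counts as about the same, both in electronic energy in the gas phase.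

Now the barriers themselves, in the same order, with the geometry's own level at the head: the barrier in electronic energy above the separated molecules in the gas phase, always with the saddle point and the minima on both sides as optimised at B3LYP-D3(BJ)/def2-SVP, comes to 10.9 kcal/mol at B3LYP-D3(BJ)/def2-SVP, 20.4 kcal/mol at B3LYP/def2-SVP, 10.2 kcal/mol at B3LYP-D3(BJ)/6-31G(d), 14.4 kcal/mol at M06-2X/def2-TZVP and 10.7 kcal/mol at PBE0-D3(BJ)/def2-TZVP.

What about the reaction energy, taken in that order too? The calculation arrives at a reaction energy of -14.3 kcal/mol in electronic energy between the separate, relaxed molecules of the two sides at B3LYP-D3(BJ)/def2-SVP in the gas phase. Leaving out the dispersion term brings us to a reaction energy of -5.1 kcal/mol in electronic energy between the separate, relaxed molecules of the two sides at B3LYP/def2-SVP//B3LYP-D3(BJ)/def2-SVP in the gas phase. The exchange of basis set yields a reaction energy of -16.1 kcal/mol in electronic energy between the separate, relaxed molecules of the two sides at B3LYP-D3(BJ)/6-31G(d)//B3LYP-D3(BJ)/def2-SVP in the gas phase. The remaining two levels yield a reaction energy of -15.0 kcal/mol in electronic energy between the separate, relaxed molecules of the two sides at M06-2X/def2-TZVP//B3LYP-D3(BJ)/def2-SVP in the gas phase and a reaction energy of -19.3 kcal/mol in electronic energy between the separate, relaxed molecules of the two sides at PBE0-D3(BJ)/def2-TZVP//B3LYP-D3(BJ)/def2-SVP in the gas phase.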